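`[H]/[N:6]=[CH:3]/C(N)[CH:1](C)[NH2:7]`

Look at the bonds that have to be made and broken. C1-H1 breaks and N7-H7 breaks; C3-H1 forms and N6-H7 forms. You start from `[H]/[N:6]=[CH:3]/C(N)[CH:1](C)[NH2:7]` and you arrive at `[H]/[N:7]=[C:1](\C)C(N)[CH2:3][NH2:6]`. What does that amount to? Two hydrogen atoms leave one end of the molecule and land on the other end. H1 travels from carbon to carbon, H7 from nitrogen to nitrogen. In the drawn structures C1-N7 rises to a double bond, and C3-N6 drops to a single bond. So the imine group changes places with the amine group, and the carbon between C1 and C3, with its own amino group, keeps all its bonds.

How are the reacting atoms arranged at the saddle point? They form a ring of six atoms: C1, H1, C3, N6, H7 and N7. The geometries, the saddle point's and those of the minima on both sides, were optimised at B3LYP-D3(BJ)/def2-SVP in the gas phase. Every other level is a single point on those same geometries.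

Now you can put the questions. How high is the barrier for moving both hydrogen atoms in the same step? And by how many kilocalories does the answer differ from one level to another?

A word on the convention comes before any energy: barriers are counted from the minimum at the reactant end of the path; unless something else is named they are given in electronic energy, in the gas phase, at B3LYP-D3(BJ)/def2-SVP. For the height of the saddle point, on the geometries optimised at B3LYP-D3(BJ)/def2-SVP, the saddle point's and those of the minima on both sides, the barrier in electronic energy above the minimum at the reactant end of the path in the gas phase comes to 52.5 kcal/mol at B3LYP-D3(BJ)/def2-SVP, 58.6 kcal/mol at M06-2X/def2-TZVP and 58.5 kcal/mol at ωB97M-V/def2-TZVP.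

And the energy between the two ends of the path? At the geometry's own level you find a -3.0 kcal/mol reaction energy in electronic energy between the minima at the two ends of the path at B3LYP-D3(BJ)/def2-SVP in the gas phase. Next comes a -2.8 kcal/mol reaction energy in electronic energy between the minima at the two ends of the path at M06-2X/def2-TZVP//B3LYP-D3(BJ)/def2-SVP in the gas phase. The third value is a -2.7 kcal/mol reaction energy in electronic energy between the minima at the two ends of the path at ωB97M-V/def2-TZVP//B3LYP-D3(BJ)/def2-SVP in the gas phase.

That leaves the shifts of the barrier, in the same order of levels. Set against B3LYP-D3(BJ)/def2-SVP, M06-2X/def2-TZVP//B3LYP-D3(BJ)/def2-SVP raises the barrier, counted from the minimum at the reactant end of the path, by 6.1 kcal/mol, both in electronic energy in the gas phase. Set against B3LYP-D3(BJ)/def2-SVP, ωB97M-V/def2-TZVP//B3LYP-D3(BJ)/def2-SVP raises the barrier, counted from the minimum at the reactant end of the path, by 6.0 kcal/mol, both in electronic energy in the gas phase.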